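Bonds to make and break, by label, in `NC[CH:5]=[O:3].C[C:1](C)([NH2:2])[CH3:4]>>C[C:1](C)=[NH:2].NC[CH:5]([OH:3])[CH3:4]`: C4-C5 and H2-O3 are made, C1-C4 and N2-H2 are broken. What changes in this step is this: a carbon-carbon bond forms, a hydrogen-oxygen bond forms, a carbon-carbon bond breaks, a hydrogen-nitrogen bond breaks, a carbon-nitrogen single bond becomes a double bond and a carbon-oxygen double bond becomes a single bond; the class of this step holds steps that start from two molecules, taken from a public data set and computed anew, that share one pattern of such changes with it. The class takes in which changing bonds share an atom and leaves out all else in a structure; in size the members go up to 10 non-hydrogen atoms.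

One partner is aminoacetaldehyde. C5 is its carbonyl carbon, bearing one hydrogen and an aminomethyl group, with a double bond to O3. The other partner is tert-butylamine. C1 is its quaternary carbon, bearing N2 and three methyl groups, and C4 is one of those methyls. N2 is a primary amine nitrogen with two hydrogens, one of them H2. Neither partner carries a formal charge as drawn. In this step C5-O3 drops to a single bond and C1-N2 rises to a double bond. The reacting atoms at the saddle point form a ring of six atoms, running C1, N2, H2, O3, C5, C4 and back to C1. Two molecules come out. One is acetone imine, where C1 now bears two methyl groups and N2 one hydrogen. The other is an amino alcohol, where C5 now bears the methyl group C4 and the hydroxyl oxygen O3, next to its hydrogen and the aminomethyl group.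

Gas phase, electronic energies, barriers from the separated molecules; the geometries come from B3LYP-D3(BJ)/def2-SVP. The barrier of this step: 67.1 kcal/mol at M06-2X/def2-TZVP; 67.8 kcal/mol at ωB97M-V/def2-TZVP; the move, +0.7 kcal/mol. Among the 98 steps of its class computed alike the median move is +1.6 kcal/mol; between +0.6 kcal/mol and +2.7 kcal/mol lie eight of ten: this step lies inside that span. What to allow for on a next step of this class computed alike: 1.1 kcal/mol around the barrier at M06-2X/def2-TZVP with the class's median added, as in eight of ten or more of these steps. This step's own barriers, 67.1 kcal/mol at M06-2X/def2-TZVP and 67.8 kcal/mol at ωB97M-V/def2-TZVP, differ by 0.7 kcal/mol; the sum with the median, 68.7 kcal/mol, is 0.9 kcal/mol off, within the allowance; here the barrier at M06-2X/def2-TZVP taken as it is lies nearer than the sum. This step is itself among the 98 steps counted.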